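Study note, start from the drawing: `O=[c:7]1[o:8][n:2][c:9](-[c:6]2cccc(-c3ccc(Br)cc3)c2)[o:4]1>>O=[C:7]=[O:8].Brc1ccc(-c2ccc[c:6]([N:2]=[C:9]=[O:4])c2)cc1`. As drawn, from left to right, this step is a loss of carbon dioxide from a dioxazolone to an isocyanate (the Lossen type).

Groups at the reacting atoms, as drawn. C9 carries the aryl group, bonded through C6. That aryl group is a benzene ring, and meta to C6 it bears another benzene ring, with bromine para to the link between the two. C7 is a carbonyl carbon: it has its exocyclic oxygen, plus O8 and O4 as its other two neighbours, and it carries no carbon substituent. N2 has no substituent either, just its ring neighbours O8 and C9.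

The starting molecule, `O=[c:7]1[o:8][n:2][c:9](-[c:6]2cccc(-c3ccc(Br)cc3)c2)[o:4]1`, has a ring of five atoms, running C7, O8, N2, C9, O4 and back to C7.

The product side has two separate molecules. One is carbon dioxide, `O=[C:7]=[O:8]`, built from C7, O8 and the exocyclic oxygen. The other is the aryl isocyanate, `[O:4]=[C:9]=[N:2][c:6]1cccc(-c2ccc(Br)cc2)c1`, whose isocyanate group is the chain N2, C9, O4, attached to the aryl group through N2.

Three bonds break: C6-C9, N2-O8 and C7-O4. The ring bonds N2-O8 and C7-O4 are what cut the ring into its two fragments. One new bond forms, C6-N2, and C6 passes from C9 to N2 in the same step. C9-O4 rises to a double bond. O8-C7 rises to a double bond too. C9 ends up with N2 and O4 as its two neighbours and no carbon attached.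

Both levels are run on one set of geometries, from B3LYP-D3(BJ)/def2-SVP; the energies are electronic, in the gas phase; by reaction energy is meant the difference between the separate, relaxed molecules of the two sides. The reaction energy of this step is -41.1 kcal/mol at B3LYP-D3(BJ)/def2-SVP, -38.0 kcal/mol at ωB97M-V/def2-TZVP; that is a shift of +3.1 kcal/mol. For this class (256 counted steps), the median shift is +3.1 kcal/mol and eight of ten fall between +2.8 kcal/mol and +3.5 kcal/mol; this step, one of those counted, lies inside that span. Given a further step of the class, add 3.1 kcal/mol to its reaction energy at B3LYP-D3(BJ)/def2-SVP to estimate the one at ωB97M-V/def2-TZVP, allowing 0.4 kcal/mol, that span's farthest reach from its median; the margin tells how well the one level can stand in for the other in this class, not how accurate either is. On this step -41.1 kcal/mol plus 3.1 kcal/mol gives -38.0 kcal/mol, which is the value computed at ωB97M-V/def2-TZVP to the tenth.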